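`Fc1ccc(-c2ccccc2[C:8]2=[CH:9][C:4](=[O:6])[C:5](=[O:10])[O:2]2)cc1`

Two bonds have to break, O2-C5 and C5-C4, and nothing has to be made between a new pair of atoms; the step as drawn is `Fc1ccc(-c2ccccc2[C:8]2=[CH:9][C:4](=[O:6])[C:5](=[O:10])[O:2]2)cc1>>Fc1ccc(-c2ccccc2[C:8]([CH:9]=[C:4]=[O:6])=[O:2])cc1.[C-:5]#[O+:10]`.

The step drawn here, read from left to right, is a loss of carbon monoxide from a furan-2,3-dione to an alpha-oxoketene.

Ring first, for my own reference: the reactant is a five-membered ring of four carbons and one oxygen. O2 is the ring oxygen, bonded to C8 and C5. C5 and C4 are neighbouring carbonyl carbons, with O10 on C5 and O6 on C4. C4 is bonded to C9, which carries one hydrogen, and a double bond joins C9 to C8. The substituent on C8 is a phenyl ring that bears, ortho to C8, a para-fluorophenyl ring.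

Cutting O2-C5 and C5-C4 opens the ring and takes C5 out of the carbon chain, with O10 still on it. O2-C8 rises to a double bond. C9-C8 drops to a single bond. C4-C9 rises to a double bond. C5-O10 rises to a triple bond.

The right-hand side has two molecules. One is the open-chain alpha-oxoketene: C8 is a ketone carbon with O2 as its carbonyl oxygen and the aryl substituent on it, C9 is the ketene carbon bearing the hydrogen, and C4 is the ketene carbon bearing O6, with double bonds to both C9 and O6. The other is carbon monoxide, drawn with a formal negative charge on C5 and a formal positive charge on O10.

Both levels are run on one set of geometries, from B3LYP-D3(BJ)/def2-SVP; electronic energies in the gas phase are used throughout; by reaction energy is meant the difference between the separate, relaxed molecules of the two sides.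

From B3LYP-D3(BJ)/def2-SVP to ωB97M-V/def2-TZVP this step's reaction energy goes from 21.8 kcal/mol to 13.7 kcal/mol: the reaction energy shifts by -8.1 kcal/mol.

Among the 350 steps counted for this class, the median shift is -8.0 kcal/mol, with eight of ten between -8.7 kcal/mol and -6.3 kcal/mol; this step is among those counted and lies inside that span.

For a further step in this class, take 8.0 kcal/mol off its reaction energy at B3LYP-D3(BJ)/def2-SVP to estimate the one at ωB97M-V/def2-TZVP; the margin is 1.7 kcal/mol, as far as that span reaches from the median; the margin is on the shift between the two levels alone, not on how accurate either level is.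

This step by the rule: 21.8 kcal/mol less 8.0 kcal/mol comes to 13.8 kcal/mol; the value computed at ωB97M-V/def2-TZVP is 13.7 kcal/mol; the difference, 0.1 kcal/mol, is inside the margin.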